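`C[CH:4]=[C:9]=O.Fc1cc(F)cc([CH:1]=[O:5])c1>>C[C@H:4]1[C:9](=O)[O:5][C@H:1]1c1cc(F)cc(F)c1`

`C[CH:4]=[C:9]=O.Clc1ccccc1[CH:1]=[O:5]>>C[C@@H:4]1[C:9](=O)[O:5][C@@H:1]1c1ccccc1Cl`

Read from left to right, both reactions drawn here are of one class: each is a [2+2] cycloaddition of a ketene with a carbonyl compound to a beta-lactone.

Both reactions start from the same ketene and use the same kind of partner, so the bench chemist's sketch is one sketch for the pair. In the ketene, C4 carries a methyl group and a hydrogen and is double-bonded to C9, and C9 is double-bonded to its oxygen. The partner is an aromatic aldehyde: C1 is the aldehyde carbon, double-bonded to O5, and it carries a hydrogen and an aryl ring. Two bonds form, C4-C1 and C9-O5, and no bond breaks outright. C4-C9 drops to a single bond, and C1-O5 drops to a single bond as well.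

The one thing changed is the aryl ring on C1, an atom that gains a bond. In the 3,5-difluorophenyl member, that ring has two fluorines, each separated by one ring carbon from the carbon attached to C1. In the 2-chlorophenyl member, it has one chlorine, on the ring carbon right next to the carbon attached to C1. No reacting atom carries a halogen.

Each product has a four-membered ring of three carbons and one oxygen. That ring runs C4, C9, O5, C1 and back to C4, with a carbonyl oxygen on C9, the methyl group on C4 and the aryl ring on C1.

One set of geometries, from B3LYP-D3(BJ)/def2-SVP, serves both kinds of energy, and the harmonic frequencies come from there too; gaps of 1.0 kcal/mol or less are left uncalled; the barriers are given at B3LYP-D3(BJ)/def2-SVP, in the gas phase, all of them; either member's barrier starts from the separated molecules; a free energy here means 298.15 K and an ideal gas at 1 atm for every molecule; the free energy, unlike the electronic energy, counts that two separate molecules give up free motion to reach one saddle point.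

In electronic energy one finds a barrier of 18.8 kcal/mol for the 3,5-difluorophenyl member and of 17.1 kcal/mol for the 2-chlorophenyl member: the 2-chlorophenyl member has the lower barrier, by 1.7 kcal/mol.

For the 3,5-difluorophenyl member the barrier in free energy is 32.3 kcal/mol, for the 2-chlorophenyl member it is 30.6 kcal/mol; the gap is 1.7 kcal/mol, and the lower barrier is the 2-chlorophenyl member's.

The change from electronic energy to free energy moves the 3,5-difluorophenyl member's barrier by +13.5 kcal/mol and the 2-chlorophenyl member's by +13.5 kcal/mol; the gap, the 2-chlorophenyl member's barrier less the 3,5-difluorophenyl member's, stays at -1.7 kcal/mol: unchanged to the tenth.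

With 461 pairs of 357 reactions of this class counted, barriers move by 14.1 kcal/mol in the median, gaps by 0.3 kcal/mol, each taken without its sign; in eight of ten pairs the gap moves by 0.8 kcal/mol at most; the order that is called in electronic energy, in 338 pairs, stands in free energy in 325, is turned round in none and is too close to call in 13; this pair is among those counted.

As for a further pair of this class, take the gap in electronic energy as the estimate of the gap in free energy, usually to within 0.8 kcal/mol; a barrier by itself moves by 14.1 kcal/mol in the median, at least twice as far as a gap (0.3 kcal/mol); the 0.8 kcal/mol comes from the spread of the gaps' moves and says nothing of the error of the harmonic treatment.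

For this pair the gap's move is 0.0 kcal/mol: within the 0.8 kcal/mol that covers eight cases of ten; the 2-chlorophenyl member has the lower barrier in electronic energy and in free energy alike: the order holds.

How often such an estimate holds was counted on some computed cases of the class; for further cases it may hold less often.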